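`C[C:2](=O)[O:5]/[C:8](C)=[CH:3]\[C:4](c1ccccn1)=[O:6]`

Notes to self: one saddle point, several numbers that all get called the barrier. Start with the drawing. An acetyl group sits on O5, bonded through its carbonyl carbon C2. O5 sits on C8, which also carries a methyl group and a double bond to C3. C3 bears one hydrogen and connects to C4, and C4 carries the carbonyl oxygen O6 and a pyridine ring, attached at the ring carbon next to the nitrogen. So O5 and O6 are the two ends of the chain O5, C8, C3, C4, O6.

The reaction as drawn: `C[C:2](=O)[O:5]/[C:8](C)=[CH:3]\[C:4](c1ccccn1)=[O:6]>>C[C:2](=O)[O:6]/[C:4](c1ccccn1)=[CH:3]\[C:8](C)=[O:5]`.

The step drawn here, read from left to right, is a 1,5-shift of an acyl group between the two oxygens of an enol ester of a 1,3-dicarbonyl compound.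

At the acetyl carbon, O6-C2 forms and O5-C2 breaks. In the chain between the two oxygens, C3-C8 drops to a single bond and C4-C3 rises to a double bond, while O6-C4 drops to a single bond and C8-O5 rises to a double bond. The ketone carbonyl of the reactant stands next to the pyridine ring; the ketone carbonyl of the product stands next to the methyl group.

Open questions for later me. How high is the saddle point? Counted from which minimum? How far does the number move when the energy method changes on the very same geometries? And where does the step end?

What follows is electronic energy at ωB97M-V/def2-TZVP on geometries from B3LYP-D3(BJ)/def2-SVP in the gas phase wherever nothing else is named, with each barrier counted from the reactant at its lowest located minimum. For this saddle point the calculation finds a barrier of 14.9 kcal/mol in electronic energy above the reactant at its lowest located minimum at ωB97M-V/def2-TZVP//B3LYP-D3(BJ)/def2-SVP in the gas phase.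

Now the starting point. The drawing has one molecule on the left, so no separated partners enter the count. The zero to pin down is the minimum at the reactant end of the path, a starting point of its own. The same saddle point carries a barrier of 14.9 kcal/mol in electronic energy above the minimum at the reactant end of the path at ωB97M-V/def2-TZVP//B3LYP-D3(BJ)/def2-SVP in the gas phase.

Next, the level of theory. The geometries stay put, and only the energy evaluation changes. In the calculation, the barrier in electronic energy above the reactant at its lowest located minimum in the gas phase, always with the saddle point and the minima on both sides as optimised at B3LYP-D3(BJ)/def2-SVP, comes to 13.0 kcal/mol at B3LYP-D3(BJ)/def2-SVP, 12.7 kcal/mol at B3LYP/6-31G(d), 12.4 kcal/mol at PBE0-D3(BJ)/def2-TZVP, 15.5 kcal/mol at ωB97X-D/def2-TZVP and 14.9 kcal/mol at ωB97M-V/def2-TZVP.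

How does each one stand against the level that produced the geometries? Taking them one at a time, set against B3LYP-D3(BJ)/def2-SVP, B3LYP/6-31G(d)//B3LYP-D3(BJ)/def2-SVP moves the barrier, counted from the reactant at its lowest located minimum, by 0.3 kcal/mol, which counts as about the same, both in electronic energy in the gas phase. The next comparison: set against B3LYP-D3(BJ)/def2-SVP, PBE0-D3(BJ)/def2-TZVP//B3LYP-D3(BJ)/def2-SVP moves the barrier, counted from the reactant at its lowest located minimum, by 0.6 kcal/mol, which counts as about the same, both in electronic energy in the gas phase. The remaining one: set against B3LYP-D3(BJ)/def2-SVP, ωB97X-D/def2-TZVP//B3LYP-D3(BJ)/def2-SVP raises the barrier, counted from the reactant at its lowest located minimum, by 2.5 kcal/mol, both in electronic energy in the gas phase.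

Where does the step lead? The step has a reaction energy in electronic energy between the minima at the two ends of the path at B3LYP-D3(BJ)/def2-SVP in the gas phase that comes to 0.7 kcal/mol. The path ends with a reaction energy in electronic energy between the minima at the two ends of the path at ωB97M-V/def2-TZVP//B3LYP-D3(BJ)/def2-SVP in the gas phase that comes to 0.8 kcal/mol.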